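A: Here is the step as drawn: `c1c(OC)c(-c2c[n:3]nc(N(C)Cc3sc(C)c(n3)C)n2)c(OC)cc1.Fc1ccc([CH2:5][Br:1])cc1>>Fc1ccc(cc1)[CH2:5][n+:3]1nc(N(C)Cc2nc(c(C)s2)C)nc(-c2c(OC)cccc2OC)c1.[Br-:1]`. The substrate's central ring is six-membered and holds three nitrogens. N3 has a second ring nitrogen on one side and a hydrogen-bearing ring carbon on the other.

B: And the substituents further out?

A: The next ring carbon beyond that one carries the dimethoxyphenyl ring. The carbon between the other two ring nitrogens carries an amino nitrogen with a methyl group and a dimethylthiazolylmethyl group. On the other partner, C5 is a methylene carbon bearing Br1 and the fluorophenyl ring.

B: What kind of step is this?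

A: As drawn, the step is a substitution of halide by the ring nitrogen of a pyridine-type ring.

B: Which bonds change?

A: N3-C5 forms and C5-Br1 breaks. The product is a ring cation beside a bromide anion.

B: How long are those two bonds at the saddle point, and what is the reactant's carbon-bromine distance?

A: The computation shows C5-Br1 measuring 1.97 Å at the start of the path, and the saddle point shows N3-C5 at 1.96 Å and C5-Br1 at 2.56 Å at the transition state. On the product side it finds N3-C5 measuring 1.48 Å at the end of the path.

B: What angle do the three reacting atoms make at the saddle point?

A: The computed structure has an angle N3-C5-Br1 of 163° at the saddle.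

B: What lies beyond the distances?

A: Here GFN2-xTB provided the Wiberg bond orders and the charges. The saddle point has N3-C5 with a bond order of 0.36 at the saddle point and C5-Br1 with a bond order of 0.43.

B: Which partner gives electrons?

A: The substrate has given up charge at the saddle point, and the fluorobenzyl bromide has taken up charge at the transition state.

B: How high is the step?

A: For the energies, gas-phase electronic energy is meant, measured from the complex of both partners, unless noted. OrbMol v2 (a neural network potential) provided energies and geometries. This step carries a 31.3 kcal/mol barrier. The path started from one starting conformer. The potential mimics ωB97M-V in def2-TZVPD.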